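The reactant end of the path holds two partners with every bond still as drawn: `COC(=O)[N-:6][N+:7](C)=[CH2:8].C/[CH:2]=[CH:1]/C=O>>COC(=O)[N:6]1[N:7](C)[CH2:8][C@H:1](C=O)[C@H:2]1C`. The step drawn here, read from left to right, is a 1,3-dipolar cycloaddition of an azomethine imine to an alkene.

In the first partner, N6 carries the methoxycarbonyl group and a formal negative charge. Its neighbour N7 carries a methyl group and a formal positive charge, and a double bond joins N7 to the methylene carbon C8. In the second partner, the double bond runs between C1, which bears the formyl group, and C2, which bears a methyl group.

Two bonds form: C8-C1 ties the methylene carbon to the formyl-bearing carbon, and N6-C2 ties the negatively charged nitrogen to the methyl-bearing carbon. C8-N7 drops to a single bond, and C1-C2 drops to a single bond. The product `COC(=O)[N:6]1[C@H:2](C)[C@@H:1](C=O)[CH2:8][N:7]1C` holds a five-membered ring with two nitrogens next to each other. That ring runs from N6 through N7, C8, C1 and C2 back to N6, with the formyl group on C1 and the methyl group on C2.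

Here the level is B3LYP-D3(BJ)/def2-SVP in the gas phase, energies are told in electronic energy and a barrier is measured from the complex of the two partners, save where something else is named. For the bonds, the bond orders are of Wiberg's kind, in the IAO basis. The atoms to watch are C8 with C1 and N6 with C2. Once 2% of the stretch of the path in which the bonds change lies behind, the electronic energy at B3LYP-D3(BJ)/def2-SVP in the gas phase has come to 3.0 kcal/mol above the complex of the two partners; C8-C1 measures 2.93 Å (bond order 0.04), N6-C2 measures 2.61 Å (0.07).

Where does the transition state lie? The transition state comes at 48% of the stretch of the path in which the bonds change. And how do C8-C1 and N6-C2 stand there? Once 48% of the stretch of the path in which the bonds change lies behind, the electronic energy at B3LYP-D3(BJ)/def2-SVP in the gas phase has come to 8.5 kcal/mol above the complex of the two partners; C8-C1 measures 2.35 Å (bond order 0.28), N6-C2 measures 2.14 Å (0.35). How far have the two forming bonds come there in bond order? At the transition state the two forming bonds stand, on average, at 32% of their change in bond order; under 40% counts as early and over 60% as late, so it is early; the per cent of the stretch measures something else, the place on the way.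

How high is the climb? The calculation arrives at a barrier of 8.5 kcal/mol above the complex of the two partners, in electronic energy at B3LYP-D3(BJ)/def2-SVP in the gas phase. Right beside it stands a barrier of 11.5 kcal/mol above the complex of the two partners, in electronic energy at ωB97M-V/def2-TZVP//B3LYP-D3(BJ)/def2-SVP in the gas phase. The transition state is exo, with the formyl group as the reference group, and s-trans.

Do N6-C2 and C8-C1 change together or one after the other? Along the path N6-C2 and C8-C1 change together. In the calculation, N6-C2 is half changed at 58% of the stretch of the path in which the bonds change, and C8-C1 is half changed at 63% of that stretch. The path has a single stage.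

The bonds to read once more are C8-C1 and N6-C2. Once 97% of the stretch of the path in which the bonds change lies behind, the electronic energy at B3LYP-D3(BJ)/def2-SVP in the gas phase has come to 23.8 kcal/mol below the complex of the two partners; C8-C1 measures 1.65 Å (bond order 0.90), N6-C2 measures 1.60 Å (0.88). At 97% of that stretch the path is not yet at its end: the energy there lies 9.9 kcal/mol above the minimum at the product end of the path. The step has a reaction energy that comes to -33.7 kcal/mol between the minima at the two ends of the path, in electronic energy at B3LYP-D3(BJ)/def2-SVP in the gas phase.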